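Reaction as drawn: `O=C1CC[N+:1](=[CH2:6])[N-:2]1.C[C:7]#[C:3]c1cccc(F)c1>>C[C:7]1=[C:3](c2cccc(F)c2)[N:2]2C(=O)CC[N:1]2[CH2:6]1`. Groups first, for my own later use. N2 carries the formal negative charge and is bonded to a carbonyl carbon. Its neighbour N1 carries the formal positive charge and has a double bond to C6, a bare methylene end with two hydrogens. N1 is also bonded to a ring methylene group. On the other molecule, C7 bears a methyl group and C3 bears a phenyl ring with fluorine meta to the point of attachment. Neither C7 nor C3 has a hydrogen.

What the two molecules are: one is a five-membered ring made of a carbonyl carbon, two methylene groups and two directly joined nitrogens, with an exocyclic methylene on the positive nitrogen and no net charge. The other is an internal alkyne, with C7 and C3 as its triple-bonded carbons.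

In this step C6-C7 forms, joining the methylene end to the methyl-bearing carbon, and N2-C3 forms, joining the negative nitrogen to the aryl-bearing carbon. C6-N1 drops to a single bond, and C7-C3 drops to a double bond. The product has a new five-membered ring. N1 and N2 are now neutral, each with three single bonds, and C6 is a ring methylene.

For this reaction's class there is a card (the numbers of one class's reactions, counted together), made from 30 reactions that we computed ourselves; as drawn, each is a 1,3-dipolar cycloaddition of an azomethine imine to an alkyne; they all pair an azomethine imine with ethyne or a disubstituted alkyne. At ωB97M-V/def2-TZVP//B3LYP-D3(BJ)/def2-SVP in the gas phase, all energies are electronic; a barrier counts from the separated molecules. Eight of ten barriers of the card lie between 8.5 kcal/mol and 13.8 kcal/mol; the median is 11.4 kcal/mol. Tried on its own members, each left out in turn, the median of the others misses the calculated barrier by 1.9 kcal/mol on the mean; 53% of these estimates lie within two kcal/mol. This reaction's own estimate, made without it, is 11.3 kcal/mol. Calculated, this reaction's barrier is 11.6 kcal/mol. This reaction's barrier falls inside the span of eight of ten of the card's barriers. The estimate came out 0.3 kcal/mol too low, a miss smaller than the card's mean error of 1.9 kcal/mol. At the saddle point, in eight of ten of the card's reactions C6-C7 measures between 2.11 Å and 2.28 Å; the card's estimate is 2.17 Å, the calculated length 2.11 Å; in eight of ten of the card's reactions N2-C3 measures between 2.30 Å and 2.55 Å; the card's estimate is 2.39 Å, the calculated length 2.49 Å.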